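`O=c1o[cH:1][c:6](C(F)(F)F)[cH:4][cH:5]1.CO[C:3]#[CH:8]>>CO[C:3]1=[CH:8][C@@H:1]2OC(=O)[C@H:5]1[CH:4]=[C:6]2C(F)(F)F`

`O=c1o[cH:1][c:6](C(F)(F)F)[cH:4][cH:5]1.O=[N+]([O-])c1ccc([C:3]#[CH:8])cc1>>O=C1O[C@H:1]2[C:6](C(F)(F)F)=[CH:4][C@@H:5]1[C:3](c1ccc([N+](=O)[O-])cc1)=[CH:8]2`

The pair shown is made of two reactions of a single class: from left to right as drawn, a Diels-Alder reaction of a 2-pyrone with an alkyne each time.

Both reactions start from the same pyrone, with a trifluoromethyl group on C6, C1 next to the ring oxygen and C5 next to the carbonyl carbon. Both alkynes have their hydrogen on C8 and their substituent on C3. In the methoxy member and in the 4-nitrophenyl member alike, the left-hand side holds two separate molecules and the right-hand side holds one bridged bicyclic molecule. The right-hand side has two bonds that the left-hand side lacks: C5-C3 forms and C1-C8 forms, and the two alkyne carbons now span the pyrone ring between C1 and C5. As drawn, no bond breaks outright. C3-C8, a triple bond on the left, is a double bond on the right. C6-C1 and C5-C4 drop to single bonds, and C4-C6 rises to a double bond. The one changed group stands on C3. In the methoxy member it is a methoxy group, joined to C3 through its oxygen. In the 4-nitrophenyl member it is a 4-nitrophenyl group, joined to C3 through a ring carbon. On both sides of each reaction, the group sits directly on C3, an atom whose bonds change. The nitro group lies further off, at the opposite end of the benzene ring.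

A difference of 1.0 kcal/mol or less is too close to call; above that, the lower reaction energy is the more negative or less positive one; both reaction energies are defined alike: the difference between the separate, relaxed molecules of the two sides, with the left-hand side subtracted; neither the kind of energy nor the level changes: each number is an electronic reaction energy at B3LYP-D3(BJ)/def2-SVP; the four numbers rest on the structures optimised in the gas phase.

In the gas phase, -49.4 kcal/mol is computed as the reaction energy of the methoxy member, -38.1 kcal/mol as that of the 4-nitrophenyl member; the methoxy member's reaction energy is the lower of the two, by 11.3 kcal/mol.

The methoxy member has a reaction energy of -48.4 kcal/mol in a conductor-like polarizable continuum model of toluene, the 4-nitrophenyl member one of -37.8 kcal/mol; the methoxy member's reaction energy is the lower of the two, by 10.6 kcal/mol.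

On paper, the 4-nitrophenyl member's reaction forwards and the methoxy member's backwards add up to an exchange, whose energy is the 4-nitrophenyl member's reaction energy less the methoxy member's.

The step from the gas phase to the conductor-like model of toluene changes the reaction energy of the methoxy member by +1.0 kcal/mol and that of the 4-nitrophenyl member by +0.3 kcal/mol; that takes the difference from +11.3 kcal/mol to +10.6 kcal/mol: a change of 0.7 kcal/mol.

In this class, where 533 pairs of 315 reactions are counted, a pair's difference changes by a median of 0.3 kcal/mol, against 1.1 kcal/mol for a reaction energy alone, both as sizes; in eight pairs out of ten the change is 0.5 kcal/mol or less; of 414 pairs with a lower member in the gas phase, that member is still the lower in the conductor-like model of toluene in 395, the other one in none, and the call is too close in 19; this pair was itself counted.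

Given a further pair from this class, estimate the difference in the conductor-like model of toluene by the one in the gas phase; eight times out of ten the two lie within 0.5 kcal/mol; of the 414 ranked pairs the ranking survives in 395; for a single reaction energy the median shift is 1.1 kcal/mol, two times the difference's 0.3 kcal/mol or more; the 0.5 kcal/mol reflects how the differences scatter, not how accurate the continuum model is.

For this pair the rule is off by 0.7 kcal/mol, a miss outside the 0.5 kcal/mol that covers eight pairs in ten; the ranking is the same both times: the methoxy member lies lower in the gas phase and in the conductor-like model of toluene.

How often such an estimate holds was counted on some computed cases of the class; for further cases it may hold less often.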